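What happens to this anion, and how close can a forecast from the structures alone come to the calculation?

Let us start with what the forecaster had. It could see the structures, the bonds that change, the level and the medium, and it could see no number of the calculation. The reaction is this: `C[C:8](=O)[O:5][N-:4][C:1](=[O:2])[CH2:6]c1ccccc1F>>C[C:8](=O)[O-:5].Fc1ccccc1[CH2:6][N:4]=[C:1]=[O:2]`. As drawn, from left to right, this step is a Lossen rearrangement of an O-acyl hydroxamate anion to an isocyanate and a carboxylate ion.

Read the anion from left to right. An acetyl group, with C8 as its carbonyl carbon, is attached to O5. O5 is bonded to N4, which carries the formal negative charge. N4 is bonded to the carbonyl carbon C1, whose oxygen is O2. C1 holds the methylene carbon C6, and C6 holds a benzene ring with a fluorine next to the point of attachment. On the product side C6 is bonded to N4, and N4, C1 and O2 make up the isocyanate. O5 departs with the acetyl group as the carboxylate. Three bonds are drawn as changing: C6-N4 forms, C6-C1 breaks and N4-O5 breaks.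

Now follow the forecaster's reasoning. The forecaster expected the carboxylate to be a good anionic leaving group, and it expected N4-O5 to lead the process. It reasoned that the benzylic carbon C6 should migrate reasonably well and that the fluorine should slow it slightly. The forecaster inferred a figure for the barrier from these two groups. The forecaster expected C6-C1 to be stretched less than N4-O5. The forecaster reasoned that both cleavages should be substantially advanced and that neither should be complete. It reasoned that the energy released in the fragmentation should pull the saddle somewhat toward the reactant side. The forecaster concluded that the transition state should be central.

Now we can turn to the calculation, one item at a time. Start with the bond to the leaving group. The calculation has N4-O5 at 1.46 Å at the reactant end of the path and N4-O5 at 2.16 Å at the transition state. The forecast of 1.95 Å for N4-O5 came out 0.21 Å too short.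

The carbon-carbon bond comes next. The optimised structures have C6-C1 at 1.54 Å at the reactant end of the path and C6-C1 at 1.79 Å at the transition state. The forecast of 1.88 Å for C6-C1 came out 0.09 Å too long, which counts as a hit.

The new bond is the third of the set, and the path takes it from C6-N4 at 2.09 Å to C6-N4 at 1.45 Å at the product end of the path.

The energies come next. The level is ωB97M-V/def2-TZVP//B3LYP-D3(BJ)/ma-def2-SVP (with p functions on hydrogen) in a conductor-like polarizable continuum model of water and the energies are given in electronic energy, unless something else is named; a barrier is counted from the minimum at the reactant end of the path; the geometries were optimised in that medium too. Over the whole step the calculation has a reaction energy of -27.1 kcal/mol in electronic energy between the minima at the two ends of the path at ωB97M-V/def2-TZVP//B3LYP-D3(BJ)/ma-def2-SVP (with p functions on hydrogen) in a conductor-like polarizable continuum model of water. The climb itself comes out as a 31.2 kcal/mol barrier in electronic energy above the minimum at the reactant end of the path at ωB97M-V/def2-TZVP//B3LYP-D3(BJ)/ma-def2-SVP (with p functions on hydrogen) in a conductor-like polarizable continuum model of water. The blind forecast of 22.0 kcal/mol for the barrier in electronic energy above the minimum at the reactant end of the path at ωB97M-V/def2-TZVP//B3LYP-D3(BJ)/ma-def2-SVP (with p functions on hydrogen) in a conductor-like polarizable continuum model of water came out 9.2 kcal/mol too low.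

How far have the bonds come at the top of that climb? The charges are IAO charges and the bond orders are of Wiberg's kind, in the IAO basis, at B3LYP-D3(BJ)/ma-def2-SVP (with p functions on hydrogen). Of the two breaking bonds, the bond order of C6-C1 at the transition state, 0.51, is larger than that of N4-O5, 0.24. The bond that forms stands at a C6-N4 bond order of 0.28 at the transition state. Around these the calculation has a C1-N4 bond order of 1.76, a C1-O2 bond order of 1.62 and a C8-O5 bond order of 1.39.

The charges belong with those bonds. O5 carries -0.28 e on O5 at the reactant end of the path and -0.59 e on O5 at the transition state. N4 carries -0.40 e on N4 at the reactant end of the path and -0.31 e on N4 at the transition state.

Now put each bond on a common scale. C6-N4 has made 28% of its change in bond order, C6-C1 has made 46% of its change in bond order and N4-O5 has made 73% of its change in bond order. The three forming and breaking bonds have made 49% of their change in bond order on average, with a synchronicity of 0.75 at the transition state. The path has a single stage.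

On the place of this structure along the path: the blind forecast that the transition state would be central holds: this is a central transition state.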